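Let us read the changing bonds straight off the drawing: `N[O:7][C:6](=[O:9])/[C:4](N)=[CH:2]\N>>N[O:7][CH:2](N)[C:4](N)=[C:6]=[O:9]`. On the left we have an aminooxy ester whose carbonyl carbon hangs on an alkene, and each alkene carbon carries an amino group. On the right the aminooxy oxygen sits on the former alkene end, next to a ketene. C2-O7 forms and C6-O7 breaks.

In the order reactant end of the path, transition state, product end, the bonds that change have these Wiberg orders (IAO basis, at B3LYP-D3(BJ)/def2-SVP): C2-O7 0.01, 0.34, 0.90; C6-O7 0.99, 0.65, 0.01; C4-C2 1.55, 1.02, 0.94; C6-C4 1.09, 1.42, 1.66; C6-O9 1.70, 1.71, 2.00.

The transition state has a single imaginary frequency of 239i cm-1; of the stretching of the two forming and breaking bonds in that mode C2-O7 makes up the largest share, 79%.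

In e, and once more in the order reactant end of the path, transition state, product end, the labelled atoms bear these IAO charges, at B3LYP-D3(BJ)/def2-SVP: C2 0.02, 0.18, 0.21; C4 -0.07, -0.18, -0.10; C6 0.45, 0.39, 0.35; O7 -0.29, -0.30, -0.35; O9 -0.48, -0.48, -0.30.

C4 is the middle carbon of our chain, the one that bears an amino group and stands between the carbonyl carbon and the alkene end. In the calculation, the largest shift toward negative charge among the labelled atoms on the way to the transition state is C4's: 0.11 e. C2 is the alkene end itself, with one hydrogen and one amino group on it, and it is the carbon at which the aminooxy oxygen arrives. The computed charges show that on the way to the transition state C2 has become more positive by 0.16 e: the largest such shift among the labelled atoms.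

Summed without regard to sign, the charge on the labelled atoms is larger at the transition state than at either end of the path.

Both C4 and C2 are carbons at which two of the changing bonds end, and they share the bond C4-C2.

Reactant end of the path, transition state, product end: in that order, the sum of the Wiberg orders of the changing bonds that end at one atom: C4 (C4-C2 and C6-C4): 2.64, 2.44, 2.60, the transition state's the lowest of the three; C2 (C2-O7 and C4-C2): 1.56, 1.36, 1.84, the transition state's the lowest of the three.

For the passage of the aminooxy oxygen O7 from the carbonyl carbon to the alkene end, the calculation gives a 51.1 kcal/mol barrier in electronic energy above the minimum at the reactant end of the path at ωB97M-V/def2-TZVP//B3LYP-D3(BJ)/def2-SVP in the gas phase.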